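Which bonds have to be made and broken to get across `C1CCC(/[N:2]=[CH:5]/[CH:9]=[N+:3]=[N-:7])C1>>C1CCC([n:2]2[n:7][n:3][cH:9][cH:5]2)C1`?

The step drawn here, read from left to right, is a ring closure of an alpha-diazoimine to a 1,2,3-triazole.

The bond to make is N2-N7, between the imine nitrogen and the outer nitrogen of the diazo group, and none of the drawn bonds has to break. On the left stands an open chain. N2 carries the cyclopentyl group and is joined by a double bond to C5. C5 bears one hydrogen and is joined by a single bond to C9, which bears one hydrogen as well. C9 is joined by a double bond to N3, the central diazo nitrogen, with a formal plus charge, and N3 is joined by a double bond to N7, with a formal minus charge. On the right stands a neutral five-membered ring. Its atoms, in ring order, are N2, N7, N3, C9 and C5. N2 has three neighbours: the carbon of the cyclopentyl group, N7 and C5. N7 and N3 carry no hydrogen and no substituent. Written with localised bonds, N2-C5 and C9-N3 drop to single bonds and C5-C9 rises to a double bond.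

Electronic energies in the gas phase are used throughout; the geometries come from B3LYP-D3(BJ)/def2-SVP and stay the same at both levels; each reaction energy is taken between the reactant and the product, each at its lowest located minimum. This step's reaction energy is -22.6 kcal/mol at B3LYP-D3(BJ)/def2-SVP and -26.6 kcal/mol at ωB97M-V/def2-TZVP: the reaction energy shifts by -4.0 kcal/mol. In this class, with 92 steps counted, shifts run from -5.7 kcal/mol to -3.9 kcal/mol in eight cases of ten, with a median of -4.5 kcal/mol; among those counted, this step lies inside that span. For a further step in this class, the reaction energy at ωB97M-V/def2-TZVP is estimated as the one at B3LYP-D3(BJ)/def2-SVP less 4.5 kcal/mol, allowing 1.2 kcal/mol, that span's farthest reach from its median; the margin is on the shift between the two levels alone, not on how accurate either level is. Worked on this step, -22.6 kcal/mol less 4.5 kcal/mol makes -27.1 kcal/mol, where ωB97M-V/def2-TZVP gives -26.6 kcal/mol, a gap of 0.5 kcal/mol, inside the margin.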